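Look first at what sits on the reacting atoms in `Cl[c:2]1o[cH:9][cH:8][cH:7]1.Fc1cccc([CH:6]=[O:1])c1>>Fc1cccc([C@@H:6]2[C@H:9]3O[C@:2](Cl)([CH:7]=[CH:8]3)[O:1]2)c1`. C2 carries the chlorine and the ring oxygen, and C9, on the far side of that oxygen, carries a hydrogen. C6 is the aldehyde carbon, bonded to O1 and to an aryl ring with a fluorine in the meta position. What must change? C9-C6 forms and C2-O1 forms. C6-O1 drops to a single bond, C9-C8 and C7-C2 drop to single bonds, and C8-C7 rises to a double bond. C2 ends up bearing the chlorine and two oxygens.

The step drawn here, read from left to right, is a hetero-Diels-Alder reaction of a diene with a heterodienophile.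

How hard should this be? From the structures one would expect a hard step. The forecaster reasoned that the ring must surrender its stabilisation. It argued that the carbonyl double bond would cost much more than an ordinary alkene double bond. The forecaster thought the orbital match weak and the aldehyde poorly activated. The chlorine should lower the donor ability of the ring somewhat. Two new sigma bonds and the substituents on C2 should leave the product close to thermoneutral and slightly downhill in electronic energy.

So how high is the climb? Unless something else is named, an energy here is an electronic energy at ωB97M-V/def2-TZVP on geometries from B3LYP-D3(BJ)/def2-SVP in the gas phase and a barrier is counted from the separated molecules. The calculation gives a 23.6 kcal/mol barrier in electronic energy above the separated molecules at ωB97M-V/def2-TZVP//B3LYP-D3(BJ)/def2-SVP in the gas phase. On that height, the blind forecast of 32.0 kcal/mol for the barrier in electronic energy above the separated molecules at ωB97M-V/def2-TZVP//B3LYP-D3(BJ)/def2-SVP in the gas phase turned out 8.4 kcal/mol too high.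

What happens if you keep the structures and change the method? Level after level on the same structures (the saddle point and the minima on both sides, from B3LYP-D3(BJ)/def2-SVP), the barrier in electronic energy above the separated molecules in the gas phase reads 23.3 kcal/mol at B3LYP-D3(BJ)/def2-SVP, 26.6 kcal/mol at B3LYP-D3(BJ)/def2-TZVP, 23.5 kcal/mol at M06-2X/6-311+G(d,p), 25.4 kcal/mol at M06-2X/def2-TZVP and 23.6 kcal/mol at ωB97M-V/def2-TZVP. Take the level of the geometries as your reference. From B3LYP-D3(BJ)/def2-SVP to B3LYP-D3(BJ)/def2-TZVP//B3LYP-D3(BJ)/def2-SVP the barrier, counted from the separated molecules, rises by 3.3 kcal/mol; both barriers are in electronic energy in the gas phase. In the second comparison, from B3LYP-D3(BJ)/def2-SVP to M06-2X/6-311+G(d,p)//B3LYP-D3(BJ)/def2-SVP the barrier, counted from the separated molecules, moves by 0.2 kcal/mol: the two values count as about the same; both barriers are in electronic energy in the gas phase. And in the third, from B3LYP-D3(BJ)/def2-SVP to M06-2X/def2-TZVP//B3LYP-D3(BJ)/def2-SVP the barrier, counted from the separated molecules, rises by 2.1 kcal/mol; both barriers are in electronic energy in the gas phase.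

Where does the step lead? You get a reaction energy of 15.4 kcal/mol in electronic energy between the minima at the two ends of the path at B3LYP-D3(BJ)/def2-SVP in the gas phase. You also get a reaction energy of 7.3 kcal/mol in electronic energy between the minima at the two ends of the path at ωB97M-V/def2-TZVP//B3LYP-D3(BJ)/def2-SVP in the gas phase. Last comes a reaction energy of 1.2 kcal/mol in electronic energy between the separate, relaxed molecules of the two sides at ωB97M-V/def2-TZVP//B3LYP-D3(BJ)/def2-SVP in the gas phase. The blind forecast of -2.0 kcal/mol for the reaction energy in electronic energy between the separate, relaxed molecules of the two sides at ωB97M-V/def2-TZVP//B3LYP-D3(BJ)/def2-SVP in the gas phase turned out 3.2 kcal/mol too low.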